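I begin at the reactant end of the path, where every bond stands as drawn. The step as drawn is `C/[C:5](=[CH:7]/[CH-:2][N+:8](c1ccc([N+](=O)[O-])cc1)=[CH2:9])[CH3:6]>>C[C:5](/[CH:7]=[CH:2]\[N:8](c1ccc([N+](=O)[O-])cc1)[CH3:9])=[CH2:6]`. As drawn, from left to right, this step is a [1,6] shift of hydrogen from a methyl group, cis to the dipole on the far carbon of the vinyl group, to the methylene end of a vinyl azomethine ylide, giving an N-methyl-1-aminodiene.

I take the left side atom by atom. C6 is a methyl carbon on C5, and it holds H6. C5 also carries a second methyl group, and it is double-bonded to C7. C7 is joined to C2, which bears the formal minus charge. C2 is joined to N8, which bears the formal plus charge. N8 carries the aryl ring with its nitro group, and it is double-bonded to C9, a methylene carbon. I count along the chain from C6: C5, C7, C2, N8, C9. C9 is the sixth atom.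

Now the right side. The former H6 sits on C9, and C9 is a methyl carbon on N8. C6 is a methylene end, double-bonded to C5. C7 and C2 are double-bonded. N8 and C2 carry no formal charge. The aryl ring is drawn alike on both sides.

I commit to the drawn changes. H6-C9 forms. H6-C6 breaks. C6-C5 rises to a double bond. C7-C2 rises to a double bond. C5-C7 drops to a single bond. N8-C9 drops to a single bond.

I need my terms now: the setting, unless another is named: electronic energy, B3LYP-D3(BJ)/def2-SVP, the gas phase, with a barrier measured from the minimum at the reactant end of the path. For the bonds, the bond orders are of Wiberg's kind, in the IAO basis.

I watch H6 and its two carbons, C6 and C9: 3% of the way along the stretch of the path in which the bonds change, the electronic energy at B3LYP-D3(BJ)/def2-SVP in the gas phase lies 0.9 kcal/mol above the minimum at the reactant end of the path; H6-C9 measures 1.93 Å (bond order 0.11), H6-C6 measures 1.13 Å (0.84).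

Where does the transition state lie? The transition state is reached at 33% of the stretch of the path in which the bonds change.

How high is it? The climb comes out as a barrier of 2.3 kcal/mol above the minimum at the reactant end of the path, in electronic energy at B3LYP-D3(BJ)/def2-SVP in the gas phase. Beside it stands a barrier of 5.2 kcal/mol above the minimum at the reactant end of the path, in electronic energy at ωB97M-V/def2-TZVP//B3LYP-D3(BJ)/def2-SVP in the gas phase.

Is this transition state early or late? At the transition state the two forming and breaking bonds stand, on average, at 28% of their change in bond order; under 40% counts as early and over 60% as late, so it is early; the per cent of the stretch measures something else, the place on the way.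

Along the path the bonds change in one stage.

I return to H6, C9 and C6: 73% of the way along the stretch of the path in which the bonds change, the electronic energy at B3LYP-D3(BJ)/def2-SVP in the gas phase lies 17.0 kcal/mol below the minimum at the reactant end of the path; H6-C9 measures 1.11 Å (bond order 0.85), H6-C6 measures 1.80 Å (0.08). The path goes on beyond the point at 73% of that stretch: the energy there is still 12.5 kcal/mol above the minimum at the product end of the path. The step comes to a reaction energy of -29.5 kcal/mol between the minima at the two ends of the path, in electronic energy at B3LYP-D3(BJ)/def2-SVP in the gas phase.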